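The reactant `C=[C:1]1[O:3][CH2:4][O:8]1` is a ring of four atoms, two carbons and two oxygens in alternation. C1 carries an exocyclic methylene group and is bonded to both ring oxygens, O3 and O8. C4 is a methylene carbon, likewise bonded to O3 and O8. The labelled reaction is `C=[C:1]1[O:3][CH2:4][O:8]1>>[O:3]=[CH2:4].C=[C:1]=[O:8]`.

Which bonds must change? C4-O8 breaks and C1-O3 breaks. C4-O3 rises to a double bond, and C1-O8 rises to a double bond. The products are formaldehyde, `C=O`, and ketene, `C=C=O`. The reacting atoms form a ring of four atoms at the transition state.

What would one expect from the structures alone? The forecaster reasoned that stretching C4-O8 would leave positive charge on C4 beside O3. It reasoned that the negative charge on O8 would spread over C1 and the exocyclic methylene carbon. Stretching C1-O3 would, in the forecaster's view, leave an isolated negative oxygen and a carbon helped only by O8. The forecaster concluded that C4-O8 would be the cheaper bond to lengthen and should go ahead of C1-O3. The forecaster thought the charge separation would stay partial, so that no intermediate should appear and the path should run in a single stage. For the barrier, the forecaster pictured the cost of breaking a carbon-oxygen single bond, which it expected to be offset in part by the opening of the small ring and by the spreading of charge. The forecaster judged that a downhill reaction should pull the transition state toward the reactant side, while the uneven bond breaking should push it back, and so it guessed a central position.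

Before any value, two conventions. On the energies, the level is B3LYP-D3(BJ)/def2-SVP in the gas phase and the energies are given in electronic energy, unless something else is named; a barrier is counted from the minimum at the reactant end of the path. On the bonds, bond orders are Wiberg bond orders in the IAO basis.

Where do the two ring bonds stand at the start of the stretch? In the calculation, 1% into the stretch of the path in which the bonds change, the electronic energy at B3LYP-D3(BJ)/def2-SVP in the gas phase stands at 10.5 kcal/mol above the minimum at the reactant end of the path; C4-O8 is 1.62 Å long (bond order 0.87), C1-O3 is 1.38 Å long (0.98).

Where does the top of the path lie? The transition state lies at 30% of the stretch of the path in which the bonds change. The blind forecast that the transition state would be central does not hold: judged by how far the bond changes have come, the transition state is early.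

How do the two breaking bonds compare there? At the transition state, C1-O3 is less advanced than C4-O8. The midpoints of the two changes are a second measure: C4-O8 is half changed at 27% of the stretch of the path in which the bonds change, and C1-O3 is half changed at 61% of that stretch. On the sequence, the blind forecast that C4-O8 would change before C1-O3 along the path holds: along the path C1-O3 lags behind C4-O8.

Is there a resting place on the way? As to the shape of the path, the forecast that the path would run in one stage holds: the path runs in one stage.

How high is the top? The path passes over a 40.5 kcal/mol barrier in electronic energy above the minimum at the reactant end of the path at B3LYP-D3(BJ)/def2-SVP in the gas phase. On the same geometries the second level yields a 46.2 kcal/mol barrier in electronic energy above the minimum at the reactant end of the path at ωB97M-V/def2-TZVP//B3LYP-D3(BJ)/def2-SVP in the gas phase. Concerning the height, the blind forecast of 32.0 kcal/mol for the barrier in electronic energy above the minimum at the reactant end of the path at B3LYP-D3(BJ)/def2-SVP in the gas phase lies 8.5 kcal/mol under the calculated value.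

What remains to look at is the product end, where the two fragments are still side by side and the distances C4-O8 and C1-O3 tell how separate they are. There, 98% into the stretch of the path in which the bonds change, the electronic energy at B3LYP-D3(BJ)/def2-SVP in the gas phase stands at 0.8 kcal/mol above the minimum at the reactant end of the path; C4-O8 is 2.70 Å long (bond order 0.01), C1-O3 is 2.19 Å long (0.12).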